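A forecaster given only the drawn structures and the bonds that change could see atoms, substituents and formal charges, and could see no energy, no length and no bond order from the calculation. The reaction as drawn is `COC(=O)[N-:8]/[N+:5](C)=[N:4]/C.c1coc([C:6]#[CH:2])n1>>COC(=O)[N:8]1[N:5](C)[N:4](C)[C:6](c2ncco2)=[CH:2]1`. The step drawn here, read from left to right, is a 1,3-dipolar cycloaddition of an azimine to an alkyne. Partner A is `C/[N:4]=[N+:5](\C)[N-:8]C(=O)OC`, which bears N4, N5 and N8, and partner B is `[CH:2]#[C:6]c1ncco1`, which bears C2 and C6.

In partner A the methoxycarbonyl group stands on N8, which bears the formal negative charge. The central N5 bears a methyl group and the formal positive charge, and the terminal N4 bears a methyl group. In partner B the oxazole ring stands on C6, while C2 is the terminal alkyne carbon with its hydrogen. Two bonds form, N4-C6 and N8-C2, and the product as drawn holds a five-membered ring. C6-C2 drops from a triple to a double bond, and N4-N5 drops to a single bond.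

The forecaster reasoned that the dipole should give electrons into the empty pi orbital of the alkyne. It reasoned that the oxazole on C6 should lower that orbital and place the larger coefficient on C2. The forecaster concluded that N8-C2 should be the more advanced bond at the transition state. It expected N4-C6 to stay noticeably longer, with a smaller coefficient at C6 and a substituent on each of its two atoms. The forecaster judged the azimine a reactive dipole and the alkyne activated by its heteroaryl group. It reasoned that both features should keep the barrier from the complex down. The forecaster expected long forming bonds and a triple bond only slightly bent at the transition state. It reasoned that strong exothermicity should add to this, and that the transition state should stand on the early side of the path.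

The calculation locates a saddle point with a single imaginary frequency of 362i cm-1, and the path runs in one stage. The optimised structure has an N8-C2 distance of 1.91 Å at the transition state; the forecast of 2.15 Å for N8-C2 was 0.24 Å too long. At the other end of the dipole stands an N4-C6 distance of 2.51 Å, and the forecast of 2.35 Å for N4-C6 was 0.16 Å too short. For scale, the path ends at an N4-C6 distance of 1.41 Å at the product end of the path and an N8-C2 distance of 1.41 Å.

By bond order is meant the Wiberg bond order in the IAO basis, by charge the IAO charge, at B3LYP-D3(BJ)/def2-SVP. The saddle point carries N8-C2 with a bond order of 0.44 at the transition state and N4-C6 with a bond order of 0.20. In the bonds of the two partners the calculation finds N4-N5 with a bond order of 1.46 and C6-C2 with a bond order of 2.38. N8-C2 has covered 41% of the way to its product bond order, and N4-C6 has covered 18% of the way to its product bond order. Of the stretching of the two forming bonds in the imaginary mode, N8-C2 makes up 80%. Along the path N8-C2 changes before N4-C6. On average the two forming bonds stand at 29% of their change in bond order at the transition state, with a synchronicity of 0.61 at the transition state. As to the place of the saddle point on the path, the blind forecast that the transition state would be early holds: this is an early transition state.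

Energies come next, and unless something else is named, an energy here is an electronic energy at ωB97M-V/def2-TZVP on geometries from B3LYP-D3(BJ)/def2-SVP in the gas phase, and a barrier is counted from the complex of the two partners. On the frontier orbitals, the gap from the HOMO of partner B to the LUMO of partner A at B3LYP-D3(BJ)/def2-SVP, 4.8 eV, is smaller than the gap from the HOMO of partner A to the LUMO of partner B at B3LYP-D3(BJ)/def2-SVP, 5.2 eV. Partner A has given up 0.12 e of charge at the transition state, and partner B has taken up 0.12 e of charge at the transition state. Shaping the two molecules for the saddle point has its price: the electronic distortion energy of partner A at B3LYP-D3(BJ)/def2-SVP in the gas phase, 5.8 kcal/mol, is smaller than that of partner B, 8.3 kcal/mol. Against that price stands an electronic interaction energy of -13.6 kcal/mol between the two distorted partners at the transition state at B3LYP-D3(BJ)/def2-SVP in the gas phase. Across the whole step the computed value is a reaction energy of -50.9 kcal/mol in electronic energy between the minima at the two ends of the path at ωB97M-V/def2-TZVP//B3LYP-D3(BJ)/def2-SVP in the gas phase.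

The remaining question is the height of the saddle point: the barrier in electronic energy above the complex of the two partners in the gas phase, always with the saddle point and the minima on both sides as optimised at B3LYP-D3(BJ)/def2-SVP, comes to 13.0 kcal/mol at B3LYP-D3(BJ)/def2-SVP, 15.7 kcal/mol at B3LYP-D3(BJ)/def2-TZVP, 11.0 kcal/mol at PBE0-D3(BJ)/def2-SVP, 13.5 kcal/mol at PBE0-D3(BJ)/def2-TZVP and 17.7 kcal/mol at ωB97M-V/def2-TZVP. The blind forecast of 13.0 kcal/mol for the barrier in electronic energy above the complex of the two partners at ωB97M-V/def2-TZVP//B3LYP-D3(BJ)/def2-SVP in the gas phase was 4.7 kcal/mol too low.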